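`N#Cc1ccc([C@H:5]2[CH:8]=[CH:6][O:2]2)cc1>>N#Cc1ccc(/[CH:5]=[CH:8]/[CH:6]=[O:2])cc1`

`C[Si](C)(C)[C@H:5]1[CH:8]=[CH:6][O:2]1>>C[Si](C)(C)/[CH:5]=[CH:8]/[CH:6]=[O:2]`

The two reactions drawn here belong to one class: read from left to right, each is a four-electron ring opening of a 2H-oxete.

What stays the same in both reactions is the four-membered ring, made of one oxygen and three carbons, and the set of bond changes in it. Around the ring, O2 is bonded to C5 and C6, C6 is doubly bonded to C8, and C8 is bonded to C5. C6 and C8 each bear one hydrogen, and C5 bears one hydrogen and the group that differs. In both reactions O2-C5 breaks. No bond forms between atoms unbonded in the reactant. O2-C6 rises to a double bond, C6-C8 drops to a single bond, and C8-C5 rises to a double bond. The changed group stands directly on C5, an atom of the breaking bond. In the 4-cyanophenyl member it is a benzene ring joined to C5 through a ring carbon, with the cyano group in the para position; in the trimethylsilyl member it is a silicon atom with three methyl groups, joined to C5 through silicon. Each product is an open-chain unsaturated aldehyde: C6 is the aldehyde carbon, O2 its oxygen, and C5, at the other end of the chain, carries the changed group, with the carbon-carbon double bond drawn trans.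

Both media are asked on one set of geometries, optimised in the gas phase; both members' barriers are counted from the reactant at its lowest located minimum; which barrier is the lower is said only for gaps over 1.0 kcal/mol; the numbers compared are electronic energies at B3LYP-D3(BJ)/def2-SVP. The barriers in the gas phase are 18.1 kcal/mol for the 4-cyanophenyl member and 25.4 kcal/mol for the trimethylsilyl member; the 4-cyanophenyl member's is the lower by 7.3 kcal/mol. For the 4-cyanophenyl member the barrier in a conductor-like polarizable continuum model of toluene is 17.5 kcal/mol, for the trimethylsilyl member it is 24.7 kcal/mol: the two lie 7.2 kcal/mol apart, and the 4-cyanophenyl member has the lower barrier. The change from the gas phase to the conductor-like model of toluene moves the 4-cyanophenyl member's barrier by -0.6 kcal/mol and the trimethylsilyl member's by -0.7 kcal/mol; the gap, the trimethylsilyl member's barrier less the 4-cyanophenyl member's, goes from +7.3 kcal/mol to +7.2 kcal/mol: a move of 0.1 kcal/mol. Across 368 counted pairs of 264 reactions in this class, a single barrier moves by a median of 1.0 kcal/mol, the gap of a pair by a median of 0.2 kcal/mol, signs left aside; eight of ten gaps keep within 0.5 kcal/mol; counted over the 296 pairs whose gap is called in the gas phase: the same order in the conductor-like model of toluene in 289, the other order in none, too close to call in 7; this pair is one of those counted. For a further pair of this class, the estimate of the gap in the conductor-like model of toluene is the gap in the gas phase, to within 0.5 kcal/mol in eight cases of ten; a single barrier is another matter: its median move, 1.0 kcal/mol, is at least twice the gap's, 0.2 kcal/mol; none of these numbers says how accurate the continuum model is. Worked on this pair: a move of 0.1 kcal/mol, within the 0.5 kcal/mol that eight of ten keep; and the order stands: the lower barrier is the 4-cyanophenyl member's in the gas phase and in the conductor-like model of toluene.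

How often such an estimate holds was counted on some computed cases of the class; for further cases it may hold less often.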